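`C[BH-:9](C)[O+:8]=[CH:1]Cc1ccco1`

Two methyl groups, the hydrogen H9 and the oxygen O8 sit on boron B9, and one hydrogen and a methylene group sit on C1, the carbon next to O8, in the reaction `C[BH-:9](C)[O+:8]=[CH:1]Cc1ccco1>>C[B:9](C)[O:8][CH2:1]Cc1ccco1`. The step drawn here, read from left to right, is a hydride shift from boron to carbon in the Lewis adduct of a borane and a carbonyl compound. The reactant `C[BH-:9](C)[O+:8]=[CH:1]Cc1ccco1` is a single species drawn with two formal charges: minus on the four-coordinate B9 and plus on O8. O8 stands between B9 and C1, joined to boron by a single bond and to carbon by a double bond. C1 is the carbon of the carbonyl group and carries three substituents: O8, its hydrogen and the methylene group. That methylene group links C1 to a furan ring at the ring carbon next to the ring oxygen. The furan ring has five members, four carbons and one oxygen, and it is drawn alike on both sides of the reaction. The reacting atoms make up the chain H9, B9, O8, C1, in which H9 starts on boron and C1 lies two bonds from boron. The B9-H9 bond breaks, and the new H9-C1 bond forms. C1-O8 drops to a single bond. B9-O8 is drawn as a single bond on both sides. The product `C[B:9](C)[O:8][CH2:1]Cc1ccco1` carries no formal charges. C1 now bears two hydrogens, the former H9 among them, and B9 is three-coordinate, bearing the two methyl groups and O8. Counted from the reactant at its lowest located minimum: electronic energies, gas phase, geometries from B3LYP-D3(BJ)/def2-SVP throughout. The barrier of this step: 12.0 kcal/mol at B3LYP/def2-SVP; 10.8 kcal/mol at B3LYP-D3(BJ)/def2-SVP; the move, -1.2 kcal/mol. Of its class 120 steps are computed alike: for them that move has a median of -1.0 kcal/mol, and eight of ten lie between -1.9 kcal/mol and -0.5 kcal/mol: this step lies inside that span. A next step of this class computed alike: its barrier at B3LYP/def2-SVP plus the class's median, give or take 0.9 kcal/mol, is what to expect at B3LYP-D3(BJ)/def2-SVP: it held in eight of ten or more of these steps. On this step itself 12.0 kcal/mol with the median added gives 11.0 kcal/mol, 0.2 kcal/mol from the 10.8 kcal/mol at B3LYP-D3(BJ)/def2-SVP: within that allowance; with nothing added the two barriers lie 1.2 kcal/mol apart; this step is one of the 120 steps counted.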